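A ring with two oxygens sits on one of the reacting carbons in `[CH:8]#[N+:9][CH2-:6].C1COC([C:4]#[CH:3])O1>>C1COC([C:4]2=[CH:3][CH:8]=[N:9][CH2:6]2)O1`. The step drawn here, read from left to right, is a 1,3-dipolar cycloaddition of a nitrile ylide to an alkyne. In the ylide `[CH:8]#[N+:9][CH2-:6]`, C8 carries one hydrogen and is triple-bonded to N9, which bears the formal positive charge. N9 is joined to C6, a methylene end with the formal negative charge. The alkyne `C1COC([C:4]#[CH:3])O1` has a triple bond from C3 to C4. C3 is the terminal carbon and carries one hydrogen. C4 carries no hydrogen; its substituent is a five-membered ring of three carbons and two oxygens, attached through the ring carbon that lies between the two oxygens. Two bonds form: C8-C3 joins the hydrogen-bearing end of the ylide to the terminal alkyne carbon, and C6-C4 joins the methylene end to the substituted alkyne carbon. The product `C1COC([C:4]2=[CH:3][CH:8]=[N:9][CH2:6]2)O1` holds a new five-membered ring of C4, C3, C8, N9 and C6, with a double bond between C3 and C4, a double bond between C8 and N9, and no formal charges. Gas phase, electronic energies, barriers from the complex of the two partners; the geometries come from B3LYP-D3(BJ)/def2-SVP. From B3LYP-D3(BJ)/def2-SVP to ωB97M-V/def2-TZVP this step's barrier goes from 9.7 kcal/mol to 10.4 kcal/mol: by +0.7 kcal/mol. That move has a median of +1.2 kcal/mol in its class (42 steps computed alike) and runs from +0.4 kcal/mol to +1.8 kcal/mol in eight of ten: this step lies inside that span. The barrier at ωB97M-V/def2-TZVP of a next step computed alike is estimated by its barrier at B3LYP-D3(BJ)/def2-SVP with the class's median added, give or take 0.8 kcal/mol: in the class itself that held for eight of ten or more of the steps. If nothing is added, this step's barrier at B3LYP-D3(BJ)/def2-SVP is 0.7 kcal/mol off the one at ωB97M-V/def2-TZVP; with the median added the sum reads 10.9 kcal/mol and misses by 0.5 kcal/mol: within the allowance. This step is one of the 42 steps counted.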